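`CCO[C:6](/[CH:5]=[N:1]/C)=[N+:8]=[N-:7]`

The bond to make is N1-N7 and none has to break, as the drawing shows: `CCO[C:6](/[CH:5]=[N:1]/C)=[N+:8]=[N-:7]>>CCO[c:6]1[cH:5][n:1](C)[n:7][n:8]1`. The step drawn here, read from left to right, is a ring closure of an alpha-diazoimine to a 1,2,3-triazole. The starting molecule is an open chain. C6 carries an ethoxy group through its oxygen, the diazo unit N8-N7 and C5, a carbon with one hydrogen. C5 is double-bonded to N1, and N1 carries a methyl group. N7, the end of the diazo unit, has the formal negative charge and no other group on it, while N8 has the formal positive charge. N7 takes up N1, and that closes a five-membered ring of N1, N7, N8, C6 and C5 in the product `CCO[c:6]1[cH:5][n:1](C)[n:7][n:8]1`. The formal charges are gone there. With the ring written in alternating bonds, N1-C5 and C6-N8 drop to single bonds and C5-C6 rises to a double bond. Every barrier here is an electronic energy at B3LYP-D3(BJ)/def2-SVP; every barrier is taken from the reactant at its lowest located minimum; a solvent model enters by single points alone, on the geometries optimised in the gas phase. This step's barrier is 6.0 kcal/mol in a conductor-like polarizable continuum model of acetonitrile and 5.4 kcal/mol in the SMD (solvation model based on density) continuum model of acetonitrile; that makes a shift of -0.6 kcal/mol. Looking at all 92 counted steps of this class, a median shift of -0.6 kcal/mol is found, and a span of -0.7 kcal/mol to -0.4 kcal/mol for eight of ten; this step belongs to those counted and lies within that span. With a further step of the class in view, its barrier in the conductor-like model of acetonitrile less 0.6 kcal/mol stands for the one in the SMD model of acetonitrile, in most cases within 0.2 kcal/mol (so far does the span reach from its median); that margin is on the change of model alone. Put to this step, the rule gives 6.0 kcal/mol less 0.6 kcal/mol, or 5.4 kcal/mol: to the tenth the barrier computed in the SMD model of acetonitrile; with nothing taken off the gap would be 0.6 kcal/mol.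

How often such an estimate holds was counted on some computed cases of the class; for further cases it may hold less often.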